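Which bonds are new and which are gone in the step `CCC[C-:2]([N+:8](C)=[CH2:5])[CH:9]=[C:7](C)[CH3:1]>>CCC/[C:2]([N:8](C)[CH3:5])=[CH:9]/[C:7](C)=[CH2:1]`, and what sits at the reacting atoms? In the reactant `[CH2:5]=[N+:8](C)[C-:2]([CH:9]=[C:7](C)[CH3:1])CCC`, C2 carries a propyl chain, the nitrogen N8 and the vinyl carbon C9, and it bears the formal negative charge. N8 bears the formal positive charge; it carries a methyl group and is double-bonded to the methylene carbon C5. C9 has one hydrogen and is double-bonded to C7, and C7 carries two methyl groups, one of which is C1 with its hydrogen H1. The product `[CH2:1]=[C:7](C)/[CH:9]=[C:2](/CCC)[N:8](C)[CH3:5]` is an uncharged diene with the amino nitrogen N8 on C2. As drawn, from left to right, this step is a [1,6] shift of hydrogen from a methyl group, cis to the dipole on the far carbon of the vinyl group, to the methylene end of a vinyl azomethine ylide, giving an N-methyl-1-aminodiene. The atoms C1, C7, C9, C2, N8 and C5 make up the chain of six atoms along which H1 passes from C1 to C5. H1-C5 is the new bond to hydrogen, and H1-C1 is gone. C5 has three hydrogens on the product side, as a methyl group on N8, and C1 is left with two, as a methylene end on C7. C1-C7 rises to a double bond, and C9-C2 rises to a double bond. C7-C9 drops to a single bond, and N8-C5 drops to a single bond. The geometries come from B3LYP-D3(BJ)/def2-SVP and stay the same at both levels; all energies are electronic energies in the gas phase; reaction energies are differences between the reactant and the product, each at its lowest located minimum. At B3LYP-D3(BJ)/def2-SVP this step's reaction energy is -20.7 kcal/mol; at ωB97M-V/def2-TZVP it is -25.3 kcal/mol, a shift of -4.6 kcal/mol. For this class (127 counted steps), the shift has a median of -4.5 kcal/mol, eight of ten from -5.7 kcal/mol to -3.3 kcal/mol; among those counted, this step lies inside that span. As to a further step of the class, the class's rule gives that step's reaction energy at ωB97M-V/def2-TZVP as the one at B3LYP-D3(BJ)/def2-SVP less 4.5 kcal/mol; 1.2 kcal/mol is the margin (how far that span reaches from its median); the margin tells how well the one level can stand in for the other in this class, not how accurate either is. Worked on this step, -20.7 kcal/mol less 4.5 kcal/mol makes -25.2 kcal/mol, against -25.3 kcal/mol at ωB97M-V/def2-TZVP, 0.1 kcal/mol away, inside the margin; if the 4.5 kcal/mol is left out, the gap comes to 4.6 kcal/mol.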